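`O=C(C1[NH:3][c:2]2c([C@H](CC=1)C(O)=O)c(C)[n:9][n:6]2-[c:7]1[c:4](ccc[cH:8]1)[Cl:5])O`

Start with the groups beside N6-C7, the bond you asked about: a pyrazole on one end, fused to a seven-membered ring, and a chlorophenyl ring on the other.

`O=C(C1[NH:3][c:2]2c([C@H](CC=1)C(O)=O)c(C)[n:9][n:6]2-[c:7]1[c:4](ccc[cH:8]1)[Cl:5])O`

Of the four atoms beside the axis, C2 belongs to a fused ring, N9 is bare, C4 bears a chlorine and C8 bears a hydrogen. The step is the passage of two linked aromatic rings through a common plane. The pyrazole also carries a methyl group, and the seven-membered ring holds the nitrogen that bears H3 and a pair of carboxylic acid groups. The source of both energies and geometries is a neural network potential, OrbMol v2.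

The forecaster worked from the drawing and the motion alone. The forecaster reasoned that this passage was the easier of the flat arrangements, pairing small with large on each side and sparing the chlorine any meeting with the ring amine. H8 still had to press against that amine, though the forecaster allowed the seven-membered ring to pucker and the nitrogen to pyramidalise for some relief. The chlorine and the lone pair of N9 were expected to repel each other, and the outer angles at N6 and C7 to splay. Regained conjugation between the rings was judged a weak repayment, and the start was thought to give up a faint contact between H3 and the chlorine or the aryl ring. The forecast settled on a moderate barrier, with a strongly twisted minimum that stopped short of perpendicular, as some conjugation persisted.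

Here is what the calculation found. In the flat form C2 lines up with C8, and N9 with C4. The twist about N6-C7 passes from about 70° at the outset to 8° at the top and to about 70° at the finish. For the twist at the start the guess stood at 65°, about 5° too narrow. The torsion C2-N6-C7-C4 is -170° at the top. At the top, where C2 meets C8, H3···H8 is down to 1.72 Å. At the top, where N9 meets C4, N9···Cl5 is down to 2.80 Å. N6-C7 reads 1.43 Å at the top, against 1.41 Å at the outset and 1.41 Å at the finish. The angle N9-N6-C7 reads 118° at the top, against 121° at the outset and 121° at the finish.

The potential stands in for ωB97M-V in def2-TZVPD. Now turn to the energies. Energies are gas-phase electronic energy, counted from the starting form, except where stated. The passage runs over a saddle point 15.0 kcal/mol above the start in electronic energy. The barrier comes from a single initial conformer. The guess for the barrier in electronic energy, 6.0 kcal/mol, proved 9.0 kcal/mol too low. Thermal corrections turn this into a free energy barrier of 15.8 kcal/mol at 298 K (Grimme's treatment of low modes). The end minus the start is 0.2 kcal/mol in electronic energy, too little to call one the lower. In free energy at 298 K, the end minus the start is 0.1 kcal/mol. The passage with C2 facing C4 was not computed.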